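The forecaster could see the structures of the two molecules, the bonds that change, the level of theory and the medium. It could see no number of the calculation: no energy, no length, no orbital.

The step as drawn is `CC[C:2]#[N+:9][CH2-:4].CN(C)C(=O)C[C:8]#[CH:6]>>CC[C:2]1=[N:9][CH2:4][C:8](CC(=O)N(C)C)=[CH:6]1`.

As drawn, from left to right, this step is a 1,3-dipolar cycloaddition of a nitrile ylide to an alkyne.

Partner A is `[CH2-:4][N+:9]#[C:2]CC`, which bears C2, C4 and N9, and partner B is `[CH:6]#[C:8]CC(=O)N(C)C`, which bears C6 and C8.

What does the drawing show? Partner A is a chain of three heavy atoms running from the methylene end C4 through N9 to C2, and C2 carries an ethyl group. N9 bears the formal positive charge and C4 the formal negative charge. Partner B ends in C6, which carries a hydrogen atom. Its neighbour C8 carries a methylene group that leads on to the dimethylamide group. In the same step C2-C6 and C4-C8 form as new bonds, and the triple bonds C6-C8 and C2-N9 are drawn as double bonds in the product. The product as drawn holds a five-membered ring with one nitrogen atom.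

What would the climb be from these structures alone? The forecaster reasoned that the dipole should be among the most reactive of its kind. It argued that the alkyne should count as unactivated because the amide group should do little at the triple bond through its methylene link. It inferred a barrier from these two judgements, counted from the complex of the partners.

Where would the saddle point lie? The forecaster reasoned that closing the ring should release much energy and that the transition state should therefore come early. The forecaster expected both forming bonds to be still long there. It reasoned that C2 should be the more nucleophilic end of the dipole and that C2-C6 should be the shorter forming bond. It guessed a length for each of the two.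

Now the calculation, and first the height of the climb. Unless something else is named, barriers are counted from the complex of the two partners and given in electronic energy, in the gas phase, at ωB97M-V/def2-TZVP//B3LYP-D3(BJ)/def2-SVP. In the calculation, on the geometries optimised at B3LYP-D3(BJ)/def2-SVP, the saddle point's and those of the minima on both sides, the barrier in electronic energy above the complex of the two partners in the gas phase comes to 9.6 kcal/mol at B3LYP-D3(BJ)/def2-SVP, 8.6 kcal/mol at B3LYP-D3(BJ)/6-31G(d), 10.1 kcal/mol at B3LYP-D3(BJ)/def2-TZVP, 12.2 kcal/mol at ωB97X-D/def2-TZVP and 11.0 kcal/mol at ωB97M-V/def2-TZVP. The blind forecast of 11.0 kcal/mol for the barrier in electronic energy above the complex of the two partners at ωB97M-V/def2-TZVP//B3LYP-D3(BJ)/def2-SVP in the gas phase was exactly right, which counts as a hit.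

What does the whole step give? The path ends with a -93.2 kcal/mol reaction energy in electronic energy between the minima at the two ends of the path at ωB97M-V/def2-TZVP//B3LYP-D3(BJ)/def2-SVP in the gas phase. The path has a single stage, and the saddle point has a single imaginary frequency of 320i cm-1.

What does reaching that saddle point cost each molecule? The electronic distortion energy of partner A at B3LYP-D3(BJ)/def2-SVP in the gas phase, 9.0 kcal/mol, is larger than that of partner B, 7.2 kcal/mol. Against that cost stands an electronic interaction energy of -12.8 kcal/mol between the two distorted partners at the transition state at B3LYP-D3(BJ)/def2-SVP in the gas phase.

How do the frontier orbitals of the two molecules face each other? Partner A has the HOMO of partner A at -5.3 eV at B3LYP-D3(BJ)/def2-SVP and the LUMO of partner A at -0.1 eV at B3LYP-D3(BJ)/def2-SVP. Partner B has the HOMO of partner B at -6.7 eV at B3LYP-D3(BJ)/def2-SVP and the LUMO of partner B at 0.3 eV at B3LYP-D3(BJ)/def2-SVP. The gap from the HOMO of partner A to the LUMO of partner B at B3LYP-D3(BJ)/def2-SVP, 5.6 eV, is smaller than the gap from the HOMO of partner B to the LUMO of partner A at B3LYP-D3(BJ)/def2-SVP, 6.6 eV.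

Next come the forming bonds at the saddle point. The optimised structure has a C2-C6 distance of 2.44 Å at the transition state. The forecast of 2.25 Å for C2-C6 was 0.19 Å too short. The other forming bond has a C4-C8 distance of 2.53 Å. The forecast of 2.55 Å for C4-C8 was 0.02 Å too long, which counts as a hit. The path ends with a C2-C6 distance of 1.48 Å at the product end of the path and a C4-C8 distance of 1.51 Å.

How far has the bonding changed by the saddle point? The charges are IAO charges and the bond orders are of Wiberg's kind, in the IAO basis, at B3LYP-D3(BJ)/def2-SVP. The forming bonds carry a bond order of 0.22 for C2-C6 at the transition state and a bond order of 0.19 for C4-C8. Within the partners the computed values are a bond order of 2.64 for C6-C8 and a bond order of 1.47 for C4-N9. C2-C6 and C4-C8 are about equally far along at the transition state, with a synchronicity of 0.99 at the transition state. In the same structure, partner A has given up 0.12 e of charge at the transition state, and partner B has taken up 0.12 e of charge at the transition state. On average the two forming bonds stand at 19% of their change in bond order at the transition state. The blind forecast that the transition state would be early holds: the saddle point is early.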